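The forecaster had the drawn structures, the bonds that change and the question asked; it had no computed energy, length or bond order. The reaction as drawn is `C1(/[C@H]2N(C(=O)O1)CCC2)=C/[C@]([NH+:10]1CCCC1)(OCC(F)(F)F)[O-:1].[c:3]1(=[O:9])cccc[nH:8]1>>C1[N:10]([C@](OCC(F)(F)F)(/C=C2\[C@@H]3CCCN3C(O2)=O)[OH:1])CCC1.c1cc[n:8][c:3](c1)[OH:9]`. The change drawn is a proton relay by way of 2-pyridone that turns a zwitterionic tetrahedral adduct into the neutral one. On the left, the substrate carries a formal negative charge on O1 and a formal positive charge on N10, and these two atoms are bonded to the same carbon. N10 bears H10. In the pyridone, N8 bears H8 and O9 is double-bonded to C3. Two bonds form, O1-H8 and H10-O9, and two break, N10-H10 and N8-H8. On the right both formal charges are gone, O1 bears the former H8, O9 bears the former H10, and O9-C3 becomes a single bond.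

The forecaster reasoned that the charge-separated reactant in the gas phase would be strongly driven to neutralize. It reasoned that O1 would be by far the strongest base present and that the ammonium nitrogen would be a good acid. The forecaster judged that little reorganization beyond proton motion was needed, so the barrier should be very small. It pictured that barrier as a shallow lip on a steep descent. The forecaster argued that the alkoxide would be the main driving force, so N8-H8 should be clearly stretched. It thought that O9 would be only a weak base until N8 had lost its proton. The forecaster expected N10-H10 to be only moderately stretched, because O9 should become basic only as pyridonate character developed. The forecaster assumed that a strong attraction between H10 and O9 would lengthen that bond somewhat in the reactant.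

Now the energies. The zero is the minimum on the reactant side, in gas-phase free energy (low modes after Grimme, 298 K, 1 atm); at the start of the path the molecules lie together as a single complex. A neural network potential named OrbMol v2 provided the geometries and energies. For the proton relay, the calculation shows a barrier of 1.2 kcal/mol, and the blind guess of 2.5 kcal/mol for the barrier lies 1.3 kcal/mol over the calculated value. The balance of the step is a reaction energy that comes to -1.2 kcal/mol between the two end minima, the products lying together as one complex. At this level, and measured between these complexes, the step is less downhill than the steep descent that the forecaster pictured. Just one starting conformer and arrangement of the partners was followed.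

The two bonds that form come next, and O1-H8 at the saddle, 1.16 Å, is shorter than H10-O9, 1.50 Å. Set beside those values stand O1-H8 at 0.99 Å at the path's end and H10-O9 at 1.01 Å in the path's last minimum. The bond orders are Wiberg's, computed with GFN2-xTB. The bonds to H8 show a bond order of 0.49 for O1-H8 at the saddle point and a bond order of 0.37 for N8-H8. The bonds to H10 show a bond order of 0.18 for H10-O9 and a bond order of 0.71 for N10-H10. The carbon-oxygen bond of the pyridone has a bond order of 1.38 for O9-C3.

The two bonds that break remain. On the side of the substrate, the calculation gives N10-H10 of length 1.04 Å at the start of the path. The companion value is N10-H10 at 1.09 Å at the transition state; the forecast of 1.18 Å for N10-H10 is 0.09 Å longer than the calculated value. On the side of the pyridone, the optimised structure has N8-H8 at 1.05 Å at the path's start. Beside it stands N8-H8 at 1.34 Å at the saddle point, and the forecast of 1.30 Å for N8-H8 is 0.04 Å shorter than the calculated value. The potential aims to copy ωB97M-V/def2-TZVPD. The energy of the saddle point was lowered by three tenths of a kcal/mol, to match DFT on similar steps.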